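`C[C:4](=[O:9])[C:1](c1ccccn1)=[C:3]=[O:8].[CH2:5]=[O:7]>>C[C:4]1=[C:1](c2ccccn2)[C:3](=[O:8])[O:7][CH2:5][O:9]1`

`C[C:4](=[O:9])[C:1](c1cccnc1)=[C:3]=[O:8].[CH2:5]=[O:7]>>C[C:4]1=[C:1](c2cccnc2)[C:3](=[O:8])[O:7][CH2:5][O:9]1`

One class holds both reactions shown: taken from left to right as drawn, either one is a [4+2] cycloaddition of an alpha-oxoketene with a carbonyl compound to a 1,3-dioxin-4-one.

Same in both: the left-hand side is a ketene carrying an acetyl group, plus formaldehyde, and the right-hand side is one molecule with a six-membered ring holding two oxygens. The labels match across the two, so one account does for the 2-pyridyl member and the 3-pyridyl member. On the left, C1 is bonded to the ketene carbon C3, which holds O8, and also to C4, the acetyl carbon with O9; formaldehyde is C5 and O7. On the right, two new bonds stand: O9-C5 and C3-O7. The ring runs through C4, C1, C3, O7, C5 and O9. No link between two atoms is gone outright. C1-C3, O9-C4 and C5-O7 each drops to a single bond, and C4-C1 rises to a double bond. The one changed group is the pyridyl ring, and on both sides it sits directly on C1, an atom whose bonds change. In the 2-pyridyl member the ring nitrogen is bonded to the ring carbon attached to C1. In the 3-pyridyl member one ring carbon stands between that attachment carbon and the nitrogen.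

The same structures, optimised at B3LYP-D3(BJ)/def2-SVP, are used for both kinds of energy, and the harmonic frequencies come from that level; the four reaction energies are computed at B3LYP-D3(BJ)/def2-SVP for the gas phase; for both members the reaction energy is taken between the separate, relaxed molecules of the two sides, right-hand side less left-hand side; lower means further towards the negative; at 1.0 kcal/mol or less apart, two reaction energies are too close to call; the conditions behind a free energy are an ideal gas at 1 atm for each molecule, and 298.15 K; both reactions join two molecules into one; the entropy lost with the free motion of two molecules enters only the free energy, with a plus sign.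

Taken in electronic energy, the reaction energy is -35.0 kcal/mol in the 2-pyridyl member's case and -38.4 kcal/mol in the 3-pyridyl member's, so that the 3-pyridyl member lies 3.4 kcal/mol lower.

The 2-pyridyl member's reaction energy in free energy amounts to -15.6 kcal/mol, the 3-pyridyl member's to -18.5 kcal/mol; the two differ by 2.9 kcal/mol, with the 3-pyridyl member the lower.

The difference, the 3-pyridyl member's reaction energy less the 2-pyridyl member's, is itself a reaction energy: that of a formal exchange, the 3-pyridyl member's reaction run forwards and the 2-pyridyl member's run backwards.

Between electronic energy and free energy the shifts in reaction energy are +19.4 kcal/mol for the 2-pyridyl member, +19.9 kcal/mol for the 3-pyridyl member; the difference reads -3.4 kcal/mol in electronic energy and -2.9 kcal/mol in free energy and so changes by 0.5 kcal/mol.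

Within the class (824 counted pairs from 468 reactions), the median sizes are 19.7 kcal/mol for the shift of a reaction energy and 0.4 kcal/mol for the change of a difference; in eight pairs out of ten the change stays at 0.8 kcal/mol or less; for the 551 pairs that can be ranked in electronic energy, the ranking in free energy is the same in 498, reversed in 3 and too close to call in 50; this pair was itself counted.

For a pair of the class that was not counted, take the difference as it stands in electronic energy and use that value in free energy: eight pairs out of ten stay within 0.8 kcal/mol; of the 551 ranked pairs the ranking survives in 498; for a single reaction energy the median shift is 19.7 kcal/mol, two times the difference's 0.4 kcal/mol or more; the counts compare one setting with the other and give no verdict on the harmonic treatment.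

For this pair the rule is off by 0.5 kcal/mol, a miss within the 0.8 kcal/mol that covers eight pairs in ten; the 3-pyridyl member stays the lower member, in electronic energy and in free energy.

How often such an estimate holds was counted on some computed cases of the class; for further cases it may hold less often.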